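Four bonds between heavy atoms are at stake in `[C-:4](=[NH2+:5])[CH2:7][NH2:1].C=[CH:2][NH2:9]>>[C:4]([NH2:9])([NH2:5])=[CH2:7].C=[CH:2][NH2:1]`. C4-N9 and N1-C2 are the new bonds that form, while N9-C2 and C7-N1 are the bonds that break. The reactant `[NH2:1][CH2:7][C-:4]=[NH2+:5]` carries a formal negative charge on C4 and a formal positive charge on N5, and its amino nitrogen N1 hangs on the methylene carbon C7. The other reactant, `C=CN`, holds its amino nitrogen N9 on the vinylic carbon C2. In the products the two amino groups have changed places. N9 now sits on C4 of `[CH2:7]=[C:4]([NH2:9])[NH2:5]`, beside N5, and N1 sits on C2 of a molecule of `C=CN`. The drawn structures also show that C4-N5 drops to a single bond and that C4-C7 rises to a double bond. The reacting atoms C4, N9, C2, N1 and C7 form a ring of five atoms at the transition state.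

Several things remain open once the structures have been read. Do the four bonds change in a single sweep or in separate episodes? Which of them moves at the start of the path and which at its end? Where on the path does the transition state lie, and how high is it?

Two conventions are needed for what comes next: charges are IAO charges and bond orders are Wiberg bond orders in the IAO basis. For the energies, the level is B3LYP-D3(BJ)/def2-SVP in the gas phase and the energies are given in electronic energy, unless something else is named; a barrier is counted from the complex of the two partners.

The path is now walked from the reactant end. The thing to look at in the middle of it is the pair of bonds at N9, one to C4 and one to C2, set against the two bonds at N1. In the computed path, 50% into the stretch of the path in which the bonds change, the electronic energy at B3LYP-D3(BJ)/def2-SVP in the gas phase stands at 53.6 kcal/mol above the complex of the two partners; C4-N9 is 1.55 Å long (bond order 0.87), N1-C2 is 1.99 Å long (0.31), N9-C2 is 1.55 Å long (0.87), C7-N1 is 1.48 Å long (0.97).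

On the matter of shape, along the path the bonds change in one stage. As for the sequence at the two ends of the five-membered ring, along the path C7-N1 lags behind C4-N9. The position of the saddle point is the next question, and the transition state lies at 64% of the stretch of the path in which the bonds change.

Beyond the saddle point the attention turns to C2, which is trading one nitrogen for the other, and to C7, which still has to let N1 go. On this side of the summit, 76% into the stretch of the path in which the bonds change, the electronic energy at B3LYP-D3(BJ)/def2-SVP in the gas phase stands at 55.6 kcal/mol above the complex of the two partners; C4-N9 is 1.46 Å long (bond order 0.99), N1-C2 is 1.50 Å long (0.94), N9-C2 is 2.01 Å long (0.32), C7-N1 is 1.62 Å long (0.76).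

There remains the height of the summit itself. The calculation finds a barrier in electronic energy above the complex of the two partners at B3LYP-D3(BJ)/def2-SVP in the gas phase that comes to 62.8 kcal/mol. A single-point energy on the same geometries yields a barrier in electronic energy above the complex of the two partners at ωB97M-V/def2-TZVP//B3LYP-D3(BJ)/def2-SVP in the gas phase that comes to 61.5 kcal/mol.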